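`O=c1o[cH:5][cH:9][c:1](C(F)(F)F)[cH:2]1.[CH:3]#[CH:4]`

What does the barrier of this cycloaddition with acetylene do when the group on C1 is trifluoromethyl in one member and phenyl in the other?

Begin with the drawing, here for the trifluoromethyl member: `O=c1o[cH:5][cH:9][c:1](C(F)(F)F)[cH:2]1.[CH:3]#[CH:4]>>O=C1O[C@@H:5]2[CH:9]=[C:1](C(F)(F)F)[C@H:2]1[CH:3]=[CH:4]2`. The ring partner is `O=c1[cH:2][c:1](C(F)(F)F)[cH:9][cH:5]o1`, and its phenyl counterpart is `O=c1[cH:2][c:1](-c2ccccc2)[cH:9][cH:5]o1`. Everything else in the two drawings is alike. Acetylene, `[CH:3]#[CH:4]`, brings C3 and C4 and carries no group at all. Two bonds form, C2-C3 and C5-C4. C2 is joined to the carbonyl carbon of the lactone, and C5 carries the ring oxygen. The varied group sits on C1, which forms no new bond itself but stands right next to C2.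

Now think about what one could guess from these structures alone. The forecaster reasoned that acetylene would leave the electronic character of the barrier to the diene. It reasoned that electron density would flow from the alkyne into the lactone diene. The forecaster argued that a diene poorer in electrons should have a lower barrier. The forecaster pictured the trifluoromethyl group as a strong inductive acceptor that would pull density out of the diene. The phenyl group was expected to act as a mild donor into the diene. The forecaster thought that its conjugation would stabilize the starting material more than the transition state. The forecaster expected the trifluoromethyl member to have the lower barrier, and it guessed a size for the gap.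

For the energies that come now, barriers are counted from the separated molecules; unless something else is named they are given in electronic energy, in the gas phase, at ωB97M-V/def2-TZVP//B3LYP-D3(BJ)/def2-SVP. On the ordering of the two members: the blind forecast that the trifluoromethyl member would have the lower barrier holds: the barrier in electronic energy above the separated molecules at ωB97M-V/def2-TZVP//B3LYP-D3(BJ)/def2-SVP in the gas phase for the phenyl member, 23.1 kcal/mol, is higher than that for the trifluoromethyl member, 21.8 kcal/mol. The barrier in electronic energy above the separated molecules at ωB97M-V/def2-TZVP//B3LYP-D3(BJ)/def2-SVP in the gas phase of the phenyl member lies 1.3 kcal/mol above that of the trifluoromethyl member. The blind forecast of 2.0 kcal/mol for the gap by which the trifluoromethyl member would lie below the other, both barriers taken in electronic energy above the separated molecules at ωB97M-V/def2-TZVP//B3LYP-D3(BJ)/def2-SVP in the gas phase, came out 0.7 kcal/mol too large, which counts as a hit.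

Now for each transition state. By bond order is meant the Wiberg bond order in the IAO basis, by charge the IAO charge, at B3LYP-D3(BJ)/def2-SVP. The bond beside the varied group is C2-C3, and C5-C4 is its partner at the other end of the diene. C5-C4 and C2-C3 are about equally far along at the transition state of the trifluoromethyl member, and at the transition state of the phenyl member, C5-C4 and C2-C3 are about equally far along. As for the place on the path, the transition state is early in both members. Look next at the remaining features of the two saddle points side by side: the two members are about the same in the mean share of their change in bond order that the two forming bonds have made, the charge on C2, the charge on C5, the charge on C3, the charge on C4 and the synchronicity, all at the transition state.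

And where does the step end? The reaction energy in electronic energy between the separate, relaxed molecules of the two sides at ωB97M-V/def2-TZVP//B3LYP-D3(BJ)/def2-SVP in the gas phase for the phenyl member, -40.1 kcal/mol, is higher than that for the trifluoromethyl member, -41.7 kcal/mol.

What does the geometry's own level give for the barriers? The barrier in electronic energy above the separated molecules at B3LYP-D3(BJ)/def2-SVP in the gas phase for the phenyl member, 18.9 kcal/mol, is higher than that for the trifluoromethyl member, 17.7 kcal/mol.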